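Student: If I see only the two drawn structures of this hydrogen shift, how high is the barrier, and where does the hydrogen sit at the top?

Tutor: Let us begin with someone who had only the drawings and committed to answers before any number came in. On seeing the structures, the forecaster thought of a hydrogen passing across a conjugated diene in a cyclic array of six atoms. Look at what it had before it. The reactant is `OC[C:2](=[CH2:1])/[CH:3]=[CH:5]\[CH3:6]` and the product is `OC/[C:2]([CH3:1])=[CH:3]/[CH:5]=[CH2:6]`. H6 sits on the methyl carbon C6. The chain runs from C6 through C5, C3 and C2 to the methylene carbon C1, and C2 also carries the hydroxymethyl group. In the drawings the H6-C6 bond breaks and the H6-C1 bond forms. C6-C5 rises to a double bond and C5-C3 drops to a single bond. C3-C2 rises to a double bond and C2-C1 drops to a single bond. Two double bonds each move along the chain by one place, and the hydrogen changes ends.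

Now the reasoning toward the barrier. The forecaster reasoned that the cis double bond should already keep the methyl group close to the far methylene end. It thought that the hydroxymethyl group, standing on a carbon that is no terminus of the shift, should leave the barrier about where the unsubstituted diene would have it. The forecaster argued that a shift of this type should be demanding, because a carbon-hydrogen bond would have to stretch a good way before the new one could pay for it.

Then the look of the transition state. The forecaster judged that the substitution patterns of the alkenes on the two sides should nearly cancel, so that the step should be close to thermoneutral. From this it concluded that the transition state should be central. The hydrogen was expected to be roughly equidistant from the two carbon ends. The forecaster thought that the bond to the methyl carbon might stay marginally the shorter, because a saturated carbon should grip its hydrogen a little more tightly than an alkene end would accept it.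

So much for the drawings alone; now the optimised structures, starting with geometry. The starting minimum has an H6-C6 distance of 1.10 Å at the reactant end of the path. At the top of the path the forming contact comes first, with an H6-C1 distance of 1.44 Å at the transition state. On that length, the forecast of 1.44 Å for H6-C1 was exactly right, which counts as a hit. The bond being given up shows an H6-C6 distance of 1.43 Å. The forecast of 1.42 Å for H6-C6 was 0.01 Å too short, which counts as a hit.

Lengths tell where the hydrogen is; bond orders tell how much bonding each contact carries. One convention is needed here: the charges are IAO charges and the bond orders are of Wiberg's kind, in the IAO basis, at B3LYP-D3(BJ)/def2-SVP. The hydrogen's two contacts then carry an H6-C1 bond order of 0.46 at the transition state and an H6-C6 bond order of 0.47. Along the carbon chain the calculation finds a C6-C5 bond order of 1.38, a C5-C3 bond order of 1.47 and a C3-C2 bond order of 1.42, and the remaining link has a C2-C1 bond order of 1.36. Expressed as progress, H6-C1 stands at 48% of its change in bond order, and H6-C6 stands at 51% of its change in bond order. As for the place of the saddle point along the path, the blind forecast that the transition state would be central holds: the transition state is central.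

That leaves your question about the height. For the energies, the level is ωB97X-D/def2-TZVP//B3LYP-D3(BJ)/def2-SVP in the gas phase and the energies are given in electronic energy, unless something else is named; a barrier is counted from the minimum at the reactant end of the path. The two ends of the path are separated by a 0.0 kcal/mol reaction energy in electronic energy between the minima at the two ends of the path at ωB97X-D/def2-TZVP//B3LYP-D3(BJ)/def2-SVP in the gas phase. The geometries themselves come from a method that gives a barrier of 32.0 kcal/mol in electronic energy above the minimum at the reactant end of the path at B3LYP-D3(BJ)/def2-SVP in the gas phase. The climb from the reactant minimum to the saddle point comes out as a barrier of 36.3 kcal/mol in electronic energy above the minimum at the reactant end of the path at ωB97X-D/def2-TZVP//B3LYP-D3(BJ)/def2-SVP in the gas phase. Set against that number, the blind forecast of 34.0 kcal/mol for the barrier in electronic energy above the minimum at the reactant end of the path at ωB97X-D/def2-TZVP//B3LYP-D3(BJ)/def2-SVP in the gas phase was 2.3 kcal/mol too low.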